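Question: in the rearrangement `CO[C:3]([O:1][CH2:6][C:2](CC(C)C)=[CH2:5])=[CH2:8]>>CO[C:3](=[O:1])[CH2:8][CH2:5][C:2](CC(C)C)=[CH2:6]`, which of the two transition-state shapes, boat or chair, has the lower barrier, and how do the two transition states compare?

Answer. In `CO[C:3]([O:1][CH2:6][C:2](CC(C)C)=[CH2:5])=[CH2:8]`, C3 carries a methoxy group and is bonded to O1 and to the methylene end C8. O1 is bonded to C6, a methylene carbon joined to C2. C2 carries an isobutyl group and the methylene end C5. The two end carbons C8 and C5 bear no substituent. In the reaction, C8-C5 forms and O1-C6 breaks. C3-O1 rises to a double bond and C6-C2 rises to a double bond, while C8-C3 drops to a single bond and C2-C5 drops to a single bond. The step gives the ester `[CH2:6]=[C:2]([CH2:5][CH2:8][C:3](=[O:1])OC)CC(C)C`. The two paths share this list of bonds, and on each of them the reacting atoms C8, C3, O1, C6, C2 and C5 form a ring of six atoms at the transition state. They differ in the shape of that ring: one is the boat path, the other the chair path.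

From these structures the forecaster reasoned that the bare ends C8 and C5 would give neither shape a special penalty. It thought that the isobutyl group on C2 and the methoxy group on C3 would stay clear of the other half of the ring in both shapes. The forecaster judged that the preference would have to come from the electronics of the ring of six atoms. The forecaster argued that the boat would eclipse the two fragments and would bring the central carbons C3 and C2 close. The forecaster expected that the chair path would have the lower barrier, and it reasoned that this generic effect alone would fix the size of the gap.

The level is ωB97M-V/def2-TZVP//B3LYP-D3(BJ)/def2-SVP in the gas phase and the energies are given in electronic energy, unless something else is named; a barrier is counted from the reactant at its lowest located minimum. The blind forecast that the chair path would have the lower barrier holds: the barrier in electronic energy above the reactant at its lowest located minimum at ωB97M-V/def2-TZVP//B3LYP-D3(BJ)/def2-SVP in the gas phase on the boat path, 29.3 kcal/mol, is higher than that on the chair path, 26.1 kcal/mol. As for the size of the gap, the blind forecast of 5.5 kcal/mol for the gap by which the chair path would lie below the other, both barriers taken in electronic energy above the reactant at its lowest located minimum at ωB97M-V/def2-TZVP//B3LYP-D3(BJ)/def2-SVP in the gas phase, came out 2.3 kcal/mol too large. In the calculation, the chair path is favoured over the boat path, of the paths computed, and the barrier in electronic energy above the reactant at its lowest located minimum at ωB97M-V/def2-TZVP//B3LYP-D3(BJ)/def2-SVP in the gas phase of the chair path lies 3.2 kcal/mol below that of the boat path.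

The next question concerns the transition states themselves. Bond orders are Wiberg bond orders in the IAO basis, at B3LYP-D3(BJ)/def2-SVP. How far along the path do the two saddle points stand? The transition state is early in both paths. The two bonds to inspect at each saddle point are the one that breaks and the one that forms. At the boat transition state, O1-C6 is further along than C8-C5, and O1-C6 is further along than C8-C5 at the chair transition state. Set side by side, the two paths are about the same in the mean share of their change in bond order that the two forming and breaking bonds have made, the share of its change in bond order that C8-C5 has made and the share of its change in bond order that O1-C6 has made, all at the transition state. Another measure of the two saddle points is their synchronicity, and the synchronicity at the chair transition state, 0.71, is larger than that at the boat transition state, 0.63.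

Both paths end in the one ester. On the product side, the reaction energy in electronic energy between the separate, relaxed molecules of the two sides at ωB97M-V/def2-TZVP//B3LYP-D3(BJ)/def2-SVP in the gas phase on the boat path, -36.5 kcal/mol, and that on the chair path, -36.5 kcal/mol, are about the same. A second pair of barriers stands beside the first, and the barrier in electronic energy above the reactant at its lowest located minimum at B3LYP-D3(BJ)/def2-SVP in the gas phase on the chair path, 21.8 kcal/mol, is lower than that on the boat path, 24.1 kcal/mol.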